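Two bonds have to be made in `[CH:2]#[N+:9][NH-:4].COc1ccc(C[C:8]#[CH:3])cc1>>COc1ccc(C[c:8]2[cH:2][n:9][nH:4][cH:3]2)cc1`: C2-C8 and N4-C3. As drawn, from left to right, this step is a 1,3-dipolar cycloaddition of a nitrile imine to an alkyne. The nitrile imine `[CH:2]#[N+:9][NH-:4]` is a chain of three atoms, C2, N9 and N4, with a formal positive charge on N9 and a formal negative charge on N4. Each end of that chain carries one hydrogen and no other substituent. The alkyne `COc1ccc(C[C:8]#[CH:3])cc1` is terminal: C3 carries a hydrogen, and C8 carries a methylene group that links it to a benzene ring with a methoxy group para to that link. The product `COc1ccc(C[c:8]2[cH:2][n:9][nH:4][cH:3]2)cc1` is one molecule, a pyrazole, with a ring of five atoms: C2, N9, N4, C3 and C8. C2-C8 forms between the carbon end of the nitrile imine and the alkyne carbon that bears the methylene group. N4-C3 forms between the nitrogen end and the alkyne carbon that bears the hydrogen. The formal charges on N9 and N4 have no counterpart on the product side. No bond is drawn as breaking outright. On the right, N4 is the ring nitrogen that bears a hydrogen, and N9 bears none. The triple bonds C2-N9 and C8-C3 belong to the left side; written with alternating bonds, the ring on the right has a double bond at each of these two positions. For both reaction energies the reactant side's energy is taken off the product side's: a difference between the separate, relaxed molecules of the two sides; in this class two molecules become one; geometries, harmonic frequencies and energies are all computed at B3LYP-D3(BJ)/def2-SVP in the gas phase. The electronic reaction energy of this step, -108.8 kcal/mol, becomes -101.8 kcal/mol with zero-point energy: the correction amounts to +7.0 kcal/mol. Zero-point energy is what vibrations hold even at absolute zero; two molecules end as one, so free motion has turned into further vibrations, and the product side holds more zero-point energy. Whatever the class, over 22,029 computed steps in which two molecules become one, the largest with 28 non-hydrogen atoms, the correction has a median of +4.5 kcal/mol, and four in five lie between +3.4 kcal/mol and +5.6 kcal/mol; a step of an unknown class can go by this: add 4.5 kcal/mol to its electronic reaction energy, give or take 1.1 kcal/mol. That margin comes from the classes counted, most of them cycloadditions, and holds less often outside them. Narrowed to this class (384 counted steps) the median correction is +5.8 kcal/mol and four in five fall between +5.3 kcal/mol and +7.0 kcal/mol; the step told here stands at the upper end of that range. With the class known, add 5.8 kcal/mol to a further step's electronic reaction energy to get the one with zero-point energy, with a margin of 1.2 kcal/mol, as far as that range reaches from the median; such a margin covers the correction alone and says nothing of how accurate either reaction energy is. Here the rule by the count of molecules yields -104.3 kcal/mol and the calculation -101.8 kcal/mol: a gap of 2.5 kcal/mol, outside that rule's margin of 1.1 kcal/mol. With the class's median instead, -108.8 kcal/mol plus 5.8 kcal/mol makes -103.0 kcal/mol, 1.2 kcal/mol away from the computed -101.8 kcal/mol, inside the class's margin of 1.2 kcal/mol; on this step the class's rule is the closer of the two.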